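Which bonds change in the step `C[CH:7](C)[C@H:8](N)[C@H:6](O)[CH:1]=O>>N/[CH:8]=[CH:6]\O.C[CH:7](C)[CH:1]=O`, and how high is its barrier? The reactant is one open-chain molecule, a hydroxy amino aldehyde, and its reacting carbons are linked in the sequence C1, C6, C8, C7. C1 is the aldehyde carbon, with its oxygen and its hydrogen. C6, next to it, bears a hydroxyl group and a hydrogen, and C8 bears an amino group and a hydrogen; both are stereocentres as drawn. C7 bears two methyl groups and a hydrogen. What changes in this step is this: a carbon-carbon bond forms, two carbon-carbon bonds break and a carbon-carbon single bond becomes a double bond; the class of this step holds steps that start from one molecule, taken from two public data sets and computed anew, that share one pattern of such changes with it. The class takes in which changing bonds share an atom and leaves out all else in a structure; in size the members go up to 10 non-hydrogen atoms. The new bond is C7-C1, between the aldehyde carbon and the carbon with the two methyl groups. C6-C1 breaks, and C8-C7 breaks as well. C6-C8 rises to a double bond. At the saddle point, C1, C6, C8 and C7 form a ring of four atoms. One molecule gives two: isobutyraldehyde `C[CH:7](C)[CH:1]=O`, in which C7 now bears the aldehyde carbon, and an enol with an amino group, `N/[CH:8]=[CH:6]\O`, in which C6 bears the hydroxyl group and C8 the amino group on the new double bond, both drawn on the same side of it. Both barriers count from the minimum at the reactant end of the path, at B3LYP-D3(BJ)/def2-SVP in the gas phase, with geometries and harmonic frequencies of that level; in this class one molecule passes through the saddle point. No vibration is ever at rest; what all of them keep at absolute zero is the zero-point energy, and its change enters the barrier. With zero-point energy the barrier of this step reads 62.6 kcal/mol, in electronic energy 65.3 kcal/mol: they differ by the correction, -2.7 kcal/mol. 406 steps counted for the class: a median correction of -2.8 kcal/mol, four in five between -3.8 kcal/mol and -2.0 kcal/mol; this step's correction lies inside that range. An estimate for a further step of the class: its electronic barrier with 2.8 kcal/mol taken off, give or take 1.0 kcal/mol; at least four counted steps in five bear that out. On this step the rule predicts 62.5 kcal/mol, the calculation finds 62.6 kcal/mol, 0.1 kcal/mol away, inside the margin.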